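`CC(=O)c1ccc([C:1](=[CH2:4])[CH2:8][Se@@:6](C)=[O:3])cc1>>CC(=O)c1ccc([C:1]([CH2:4][O:3][Se:6]C)=[CH2:8])cc1`

`CC(C)(C)O[C:1](=[CH2:4])[CH2:8][Se@@:6](C)=[O:3]>>CC(C)(C)O[C:1]([CH2:4][O:3][Se:6]C)=[CH2:8]`

Taken from left to right as drawn, each of the two reactions is a [2,3]-sigmatropic rearrangement of an allylic sulfoxide or selenoxide (the Mislow-Evans type).

Both reactions share one reacting frame. On the left-hand side of each, C1 carries a double bond to the terminal methylene carbon C4 and a single bond to the methylene carbon C8; C8 is bonded to Se6, and Se6 bears a methyl group and a double bond to O3. On the right-hand side of each, C4 is bonded to O3, O3 to Se6, and C8 is a terminal methylene carbon double-bonded to C1. The right-hand side has the new bond C4-O3, which the left-hand side lacks, and C8-Se6 is gone. C1-C8 rises to a double bond, C4-C1 drops to a single bond, and Se6-O3 drops to a single bond. The one group that differs between the two reactions is the group on C1. In the 4-acetylphenyl member it is a benzene ring bonded to C1 through a ring carbon, with an acetyl group on the ring carbon para to that bond. In the tert-butoxy member it is an oxygen atom bonded to C1 and to the central carbon of a tert-butyl group. In each member the group stands on C1 on both sides of the reaction. C1 is the shared atom of C1-C8 and C4-C1, and it stands next to C4 and C8, the carbon ends of the bond that forms and the bond that breaks. Se6 and O3 lie further off from the group.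

The reaction energies compared are electronic ones, from the single level B3LYP-D3(BJ)/def2-SVP; lower means further towards the negative; at 1.0 kcal/mol or less apart, two reaction energies are too close to call; structures are not part of the comparison: reactants and products are the gas-phase ones in both media; right-hand side less left-hand side, taken between the reactant and the product, each at its lowest located minimum: that is either member's reaction energy.

The reaction energies in the gas phase are -17.8 kcal/mol (the 4-acetylphenyl member) and -16.8 kcal/mol (the tert-butoxy member); the two differ by 1.0 kcal/mol: too close to call.

In a conductor-like polarizable continuum model of acetonitrile the 4-acetylphenyl member shows a reaction energy of -13.2 kcal/mol, the tert-butoxy member one of -12.1 kcal/mol; the two differ by 1.1 kcal/mol, with the 4-acetylphenyl member the lower.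

Run the tert-butoxy member's reaction forwards and the 4-acetylphenyl member's backwards, on paper: the energy of that exchange is the tert-butoxy member's reaction energy less the 4-acetylphenyl member's.

The step from the gas phase to the conductor-like model of acetonitrile changes the reaction energy of the 4-acetylphenyl member by +4.6 kcal/mol and that of the tert-butoxy member by +4.7 kcal/mol; the difference was +1.0 kcal/mol and becomes +1.1 kcal/mol: a change of 0.1 kcal/mol.

For 66 counted pairs from 59 reactions of the class, a pair's difference changes by a median of 0.5 kcal/mol, against 4.7 kcal/mol for a reaction energy alone, both as sizes; in eight pairs out of ten the change is 1.0 kcal/mol or less; a lower member can be named in the gas phase in 39 pairs: in the conductor-like model of acetonitrile the same member is lower in 26, the other in none, and the call is too close in 13; this pair is one of the pairs counted for the class.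

On a further pair from this class, the difference in the gas phase is kept as the estimate in the conductor-like model of acetonitrile, with 1.0 kcal/mol either way covering eight cases out of ten; the ranking is kept in 26 of 39 ranked pairs; one reaction energy alone shifts by 4.7 kcal/mol in the median, at least double the 0.5 kcal/mol of a difference; whether the continuum model is right in itself, these counts do not say.

For this pair the rule is off by 0.1 kcal/mol, a miss within the 1.0 kcal/mol that covers eight pairs in ten; in the gas phase no lower member can be named, while in the conductor-like model of acetonitrile the 4-acetylphenyl member lies lower.

How often such an estimate holds was counted on some computed cases of the class; for further cases it may hold less often.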